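I begin with what the forecaster could see. It had the two structures, the bonds that change, the level and the medium. It had no number from the calculation.

I read the structures the same way. The reactant is `C[C:8](C)=[C:3](C)[CH2:1][CH:5]=O`. The product is `C[C:8]1(C)[C@:3](C)([CH:5]=O)[CH2:1]1`. The formyl carbon C5 sits on the methylene C1. C1 hangs on C3, and C3 is doubly bonded to C8. In the product C5 sits on C3, and C1, C3 and C8 make a three-membered ring. So C1-C5 breaks. C3-C5 forms. C1-C8 forms. C3-C8 drops to a single bond. I commit to that list and move on.

Now the forecast. The forecaster reasoned that the formyl group would shift from one carbon to its neighbour while the ring closes in the same step. It thought that such a shift would have no cheap pericyclic route. It pictured a formyl carbon shared between its old and its new partner, with the old pi bond expected to be largely gone. The forecaster judged that a transition state of this kind would be very costly. It reasoned that the methyl groups on the alkene carbons would ease the cost somewhat, and that the carbonyl would help at the migrating carbon. On the energy balance, the forecaster argued that a pi bond would be traded for a sigma bond against the price of a small ring, so it expected the two ends to lie close in energy. The forecaster concluded that the saddle point should therefore be central. It expected the breaking bond to be clearly stretched there, and it guessed that the forming bond to the formyl carbon would be longer still.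

Now the calculation, one thing at a time. Geometry comes before energy. I ask where C5 stands at the saddle point. The optimised structure has a C3-C5 distance of 1.63 Å at the transition state. The forecast of 2.25 Å for C3-C5 came out 0.62 Å too long. Then the old bond of C5. It starts from a C1-C5 distance of 1.52 Å at the reactant end of the path. At the top I find a C1-C5 distance of 1.57 Å at the transition state. On this bond, the forecast of 2.15 Å for C1-C5 came out 0.58 Å too long. The ring-closing contact shows a C1-C8 distance of 2.10 Å.

Next question: how high is the top? A convention is needed: the level is M06-2X/def2-TZVP//B3LYP-D3(BJ)/def2-SVP in the gas phase and the energies are given in electronic energy, unless something else is named; a barrier is counted from the minimum at the reactant end of the path. The two ends are separated by a 0.2 kcal/mol reaction energy in electronic energy between the minima at the two ends of the path at M06-2X/def2-TZVP//B3LYP-D3(BJ)/def2-SVP in the gas phase. The climb comes out as a barrier in electronic energy above the minimum at the reactant end of the path at M06-2X/def2-TZVP//B3LYP-D3(BJ)/def2-SVP in the gas phase that comes to 71.3 kcal/mol. As for the height, the blind forecast of 55.0 kcal/mol for the barrier in electronic energy above the minimum at the reactant end of the path at M06-2X/def2-TZVP//B3LYP-D3(BJ)/def2-SVP in the gas phase came out 16.3 kcal/mol too low.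

What remains is how far the bonds have come. A definition: by bond order is meant the Wiberg bond order in the IAO basis, by charge the IAO charge, at B3LYP-D3(BJ)/def2-SVP. C3-C5 has made 71% of its change in bond order at the transition state. C1-C8 has made 39% of its change in bond order, and C1-C5 has made 17% of its change in bond order. The three forming and breaking bonds have made 42% of their change in bond order on average. Regarding the place of the saddle point on the path, the blind forecast that the transition state would be central holds: the saddle point is central.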